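`C[Si](C)(C)Cc1ccc[n:2][c:8]1[N:7]=[N+:3]=[N-:6]>>C[Si](C)(C)Cc1ccc[n:2]2[c:8]1[n:7][n:3][n:6]2`

`FC(F)(F)Oc1ccc[n:2][c:8]1[N:7]=[N+:3]=[N-:6]>>FC(F)(F)Oc1ccc[n:2]2[n:6][n:3][n:7][c:8]12`

Each of the two reactions drawn here, read from left to right, is an azide-tetrazole ring closure.

The single change between the two structures is one substituent on the pyridine ring: the (trimethylsilyl)methyl member carries a methylene carbon bonded to a silicon atom with three methyl groups, and the trifluoromethoxy member carries an oxygen bonded to a carbon with three fluorine atoms. Each molecule is a pyridine with an azide group on C8, the ring carbon bonded to the ring nitrogen N2. The azide is the chain N7, N3, N6: N7 is bonded to C8, N3 holds the formal positive charge, and the terminal N6 holds the formal negative charge. In both reactions one bond forms, N2-N6, and no bond breaks as drawn. C8-N7 gains double-bond character. The changed group stands on the ring carbon next to C8, an atom outside the new ring. Each product is a fused bicycle in which a five-membered ring of N2, C8, N7, N3 and N6 shares N2 and C8 with the six-membered ring, and the group stays on its carbon.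

A gap is called only where it is larger than 1.0 kcal/mol; a barrier means, for both members, the height above the reactant at its lowest located minimum; the energies at both levels rest on the geometries optimised at B3LYP-D3(BJ)/def2-SVP; every barrier below is an electronic energy in the gas phase.

At B3LYP/def2-SVP the barrier is 20.6 kcal/mol for the (trimethylsilyl)methyl member and 23.1 kcal/mol for the trifluoromethoxy member; the gap is 2.5 kcal/mol, and the lower barrier is the (trimethylsilyl)methyl member's.

For the (trimethylsilyl)methyl member the barrier at B3LYP-D3(BJ)/def2-SVP is 20.0 kcal/mol, for the trifluoromethoxy member it is 22.5 kcal/mol; between the two lies a gap of 2.5 kcal/mol, the (trimethylsilyl)methyl member being the lower.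

The change from B3LYP/def2-SVP to B3LYP-D3(BJ)/def2-SVP moves the (trimethylsilyl)methyl member's barrier by -0.6 kcal/mol and the trifluoromethoxy member's by -0.6 kcal/mol: taken as the trifluoromethoxy member's barrier less the (trimethylsilyl)methyl member's, the gap is +2.5 kcal/mol before the change and after, the same to the tenth.

Across 424 counted pairs of 368 reactions in this class, the sizes of the moves have these medians: 0.6 kcal/mol for a barrier, 0.1 kcal/mol for a gap; for eight of ten gaps the move is 0.1 kcal/mol or less; where the gap is called at B3LYP/def2-SVP, in 86 pairs, the order holds at B3LYP-D3(BJ)/def2-SVP in 79, turns in none and is too close to call in 7; this pair is one of those counted.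

Where a further pair of the class comes in, the estimate of the gap at B3LYP-D3(BJ)/def2-SVP is the gap at B3LYP/def2-SVP, to within 0.1 kcal/mol in eight cases of ten; a barrier by itself moves by 0.6 kcal/mol in the median, at least twice as far as a gap (0.1 kcal/mol); what is counted is what the change of level does to a pair's gap, not the error of either level.

Worked on this pair: a move of 0.0 kcal/mol, within the allowance of 0.1 kcal/mol; the (trimethylsilyl)methyl member has the lower barrier at B3LYP/def2-SVP and at B3LYP-D3(BJ)/def2-SVP alike: the order holds.

How often such an estimate holds was counted on some computed cases of the class; for further cases it may hold less often.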